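Student: How do I find the barrier for this ring closure, and how long is the new bond at the top?

Tutor: Let us put the problem properly. Consider `[H]/[N:4]=[C:8](N)\[C:3](O)=[CH:9]/C>>C[CH:9]1[NH:4][C:8](N)=[C:3]1O`, treated at B3LYP-D3(BJ)/def2-SVP in the gas phase. What is the barrier, as electronic energy counted from the minimum at the reactant end of the path? And what is the length of the forming bond at the transition state?

Start from the structures. In the reactant, N4 is doubly bonded to C8, C8 is singly bonded to C3, and C3 is doubly bonded to C9. In the product, N4 and C9 are joined, so a ring of four atoms closes. C9-N4 forms. C3-C9 drops to a single bond, C3-C8 rises to a double bond, and C8-N4 drops to a single bond.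

Does all of this happen in one go? At this level, the path runs in one stage. How much of the new bond exists at the saddle point? The calculation gives C9-N4 with a Wiberg bond order (IAO basis) of 0.59 at the transition state, and C9-N4 has come 60% of the way from its reactant to its product Wiberg bond order. Where on the path does that place the top? Here this is a late transition state. What does the closure cost overall? This level gives a reaction energy of 28.7 kcal/mol in electronic energy between the minima at the two ends of the path.

To sum up, the barrier is 62.6 kcal/mol in electronic energy, counted from the reactant, at B3LYP-D3(BJ)/def2-SVP in the gas phase. At the saddle point C9-N4 is 2.10 Å.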